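`N[C:9](=[O:4])[CH:2]=[CH2:5]`

Notes on acrylamide, starting from the groups around the reacting atoms: C9 is the carbonyl carbon and carries the amino group, O4 is its carbonyl oxygen, and on its other side sits a vinyl group, with C2 as the inner carbon bearing one hydrogen and C5 as the terminal methylene end. The reaction as drawn, with labels: `N[C:9](=[O:4])[CH:2]=[CH2:5]>>N[C:9]1=[CH:2][CH2:5][O:4]1`. The steps of one class all share one pattern of changing bonds between the same elements; in this step a carbon-oxygen bond forms, a carbon-carbon single bond becomes a double bond, a carbon-carbon double bond becomes a single bond and a carbon-oxygen double bond becomes a single bond; the members are steps that start from one molecule, taken from a public data set and computed anew. For the class it counts which bonds change and which of them share an atom, nothing else in the molecule; no member has more than 9 non-hydrogen atoms. The reactant is one open-chain molecule, and there is no partner, so any new bond has to join two of its own atoms. The reacting atoms lie along one chain, O4, C9, C2, C5, each bonded to the next, and the two ends of that chain are the pair that gets joined. C5-O4 forms. C2-C5 drops to a single bond, C9-C2 rises to a double bond, and C9-O4 drops to a single bond. At the saddle point the reacting atoms make up a ring of four atoms. The product is a four-membered ring containing oxygen: O4 is now an ether oxygen between C9 and C5, C5 is a ring methylene, C2 is an alkene carbon with one hydrogen, and C9 is an alkene carbon bearing the amino group and O4. Counted from the minimum at the reactant end of the path: electronic energies, gas phase, geometries from B3LYP-D3(BJ)/def2-SVP throughout. The barrier of this step: 62.2 kcal/mol at M06-2X/def2-TZVP; 60.0 kcal/mol at ωB97M-V/def2-TZVP; the move, -2.2 kcal/mol. Eight of ten of the 123 steps of its class computed alike show a move between -3.0 kcal/mol and -2.0 kcal/mol, with a median of -2.5 kcal/mol: this step lies inside that span. Add the class's median to a barrier at M06-2X/def2-TZVP: in eight of ten or more of these steps the sum lay within 0.5 kcal/mol of the barrier at ωB97M-V/def2-TZVP; on a next step of the class allow for as much. Taken as it is, this step's barrier at M06-2X/def2-TZVP misses the one at ωB97M-V/def2-TZVP by 2.2 kcal/mol; once the median is added the distance is 0.3 kcal/mol (the sum: 59.7 kcal/mol): within the allowance. The 123 steps counted include this step.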